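The reactant `[H]/N=C/[N+:7](C)([O-:2])[CH:5]=C` is an amine oxide. Its quaternary nitrogen N7 bears a formal positive charge and four substituents: the oxide oxygen O2 with its formal negative charge, a methyl group, the carbon of a formimidoyl group, and the vinyl carbon C5. In the product `[H]/N=C/[N:7](C)[O:2][CH:5]=C` both formal charges are gone. N7 is now a neutral nitrogen with three substituents, and O2 stands between N7 and C5, so that the vinyl group hangs on oxygen. The methyl group, the carbon-nitrogen double bond and the vinyl double bond are drawn alike on both sides. Two bonds change: C5-O2 forms, and N7-C5 breaks. The bond from N7 to O2 stays, and the vinyl carbon moves from one end of it to the other. The reacting atoms N7, O2 and C5 form a ring of three atoms at the transition state.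

How high is the barrier of such a shift, judged before the case itself is treated? A set of related reactions offers a starting value. The members of the class share this much: C5-O2 forms, and N7-C5 breaks, from one reactant molecule, in the RGD1 data set, computed anew at B3LYP-D3(BJ)/def2-SVP. Nothing else is shared by rule. The numbers of the class are counted over the 47 reactions of this class from the RGD1 data set that we have computed anew, each with a path of our own that joins its two ends. As to the convention, energies are given in electronic energy at ωB97M-V/def2-TZVP//B3LYP-D3(BJ)/def2-SVP in the gas phase, unless something else is named, and a barrier is counted from the minimum at the reactant end of the path. The anchor taken from that set is a median barrier of the class of 27.2 kcal/mol in electronic energy above the minimum at the reactant end of the path. Beside it stands a median reaction energy of the class of -24.0 kcal/mol in electronic energy. The median is not this reaction's barrier. What does the card say for the case at hand? Here the class card's estimate of 26.9 kcal/mol for the barrier in electronic energy above the minimum at the reactant end of the path at ωB97M-V/def2-TZVP//B3LYP-D3(BJ)/def2-SVP in the gas phase, made without this reaction, came out 4.2 kcal/mol too low. How reliable is this way of estimating across the set? The test of the card against its own entries yields a mean absolute error of 8.0 kcal/mol for the card's own estimate of the barrier in electronic energy (the median of the other members), each member left out in turn, and for 15% of the members the left-out estimate lies within two kcal/mol of the calculated barrier.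

The path of the reaction itself then supplies the numbers against which the estimate is held. The climb from the amine oxide to the three-atom ring comes out as a 31.1 kcal/mol barrier in electronic energy above the minimum at the reactant end of the path at ωB97M-V/def2-TZVP//B3LYP-D3(BJ)/def2-SVP in the gas phase. The passage to the vinyl ether of the hydroxylamine is computed with a reaction energy of -26.1 kcal/mol in electronic energy between the minima at the two ends of the path at ωB97M-V/def2-TZVP//B3LYP-D3(BJ)/def2-SVP in the gas phase.

Where on the path does the saddle point lie, and which of the two bonds has come further there? For the words on progress, by bond order is meant the Wiberg bond order in the IAO basis, at B3LYP-D3(BJ)/def2-SVP. In the calculation the saddle point is early, and C5-O2 is further along than N7-C5 at the transition state.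

The lengths remain. The set spans a 10th-percentile N7-C5 length of 1.53 Å at the transition states of the class and a 90th-percentile N7-C5 length of 1.99 Å. For the forming bond it has a 10th-percentile C5-O2 length of 1.65 Å. For the bond to oxygen, the class card's estimate of 1.71 Å for C5-O2 at the transition state, made without this reaction, came out 0.04 Å too long. For the bond to nitrogen, the class card's estimate of 1.59 Å for N7-C5 at the transition state, made without this reaction, came out exactly right. The optimised saddle point of this reaction has 1.67 Å for C5-O2 and 1.59 Å for N7-C5 at the transition state.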